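The answer opens with what the step leaves untouched: every bond, every ring and every label is the same on both sides, and each ring keeps its six members and its substituents. The molecule is `Cc1c[c:5]([Cl:10])[c:7](-[c:2]2[c:4]([O:3]CC(=O)Nc3ccc(-c4ccc(CC(=O)O)cc4)cc3Cl)ccc[cH:9]2)[cH:6]c1`. The moving part is C2-C7, the bond between the ring holding C4 and the ring holding C5. The motion is a turn about the bond between two aromatic rings, through the flat form. Of the four atoms beside the axis, C5 bears a chlorine, C6 bears a hydrogen, C4 bears an ether oxygen and C9 bears a hydrogen. In the flat form C4 lines up with C6, and C9 with C5. A methyl group sits on the ring of C5, and from O3 a chain runs through an amide nitrogen to a chlorinated ring, then on to a further ring with an acid end.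

The forecaster read the groups beside the bond first and set the remote methyl and the long arm aside, noting only that the arm could swing clear of the crowded region. Chlorine and the ether oxygen both resisted lying in one plane, and the weak pull of conjugation across the bond did little against them, so the forecaster pictured a well-twisted start, perhaps a touch wider because chlorine was bulky while the oxygen was small. The forecaster judged this flat form the easier of the pair, with oxygen and chlorine on opposite sides. Oxygen meeting its hydrogen across the bay looked mild, perhaps even faintly attractive, whereas chlorine meeting H9 looked the serious contact. Splaying of both rings outward, by bending the outer bonds and opening the angles at C2 and C7, seemed to relieve part of that cost. Conjugation lost at the start and regained in the flat form was taken to offset, and these small sums added up to a modest barrier.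

The calculation then answers the forecast, geometry before energy. Both geometries and energies rest on OrbMol v2, a neural network potential. The twist of one ring against the other goes from about 65° in the first minimum to 3° at the saddle and to about 65° in the second minimum. For the twist at the start the forecast stood at 66°, about 1° too wide. The dihedral angle C4-C2-C7-C5 is 177° at the saddle. Where C4 passes C6, O3···H6 closes to 1.93 Å at the saddle point. Where C9 passes C5, H9···Cl10 closes to 2.21 Å in the transition structure. At the saddle point C2-C7 stands at 1.51 Å; it is 1.49 Å in the first minimum and 1.49 Å in the second minimum. The angle C2-C7-C6 stays at 120° throughout.

The energy part of the answer follows. Counting starts at the first minimum, in gas-phase electronic energy, unless noted. The passage requires a climb of 18.3 kcal/mol in electronic energy to the saddle point. The path started from a single starting conformer. On the barrier in electronic energy the forecaster said 8.0 kcal/mol, which is 10.3 kcal/mol too low. The profile also holds a barrier of 17.3 kcal/mol in electronic energy for the way back. The step ends 1.0 kcal/mol above its start in electronic energy. In free energy at 298 K, end minus start is 1.6 kcal/mol. The potential imitates ωB97M-V/def2-TZVPD. The thermal treatment of the same path gives 19.6 kcal/mol as the free energy of activation at 298 K (low modes treated after Grimme). Only this passage was computed, not the one that brings C4 past C5.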